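Student: Which bonds have to be made, and which lose their double bond, in `C[C:2](/[CH:1]=[N:7]\N)=[C:6](\C)N>>C[C@@:2]12[N:7](N)[C@@H:1]1[C@:6]2(C)N`, and how far does the barrier of this step depend on the kind of calculation behind it?

Tutor: Sorted by what happens to the bonds, this step stands with steps that start from one molecule, from a public data set, recomputed alike, in which likewise a carbon-carbon bond forms, a carbon-nitrogen bond forms, a carbon-carbon double bond becomes a single bond and a carbon-nitrogen double bond becomes a single bond. Of a structure only the changing bonds, and which of them have an atom in common, decide on membership; 9 non-hydrogen atoms is the largest member's size.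

Take the bonds by their labels. C6-C1 forms and C2-N7 forms, while C6-C2 drops to a single bond and C1-N7 drops to a single bond. The reactant is an open chain running C6, C2, C1, N7, with a double bond at each end and a single bond between C2 and C1 in the middle. C6 carries a methyl group and an amino group, which makes that end of the chain an enamine. C2 carries a methyl group, C1 one hydrogen, and N7 an amino group, which makes the other end a hydrazone. At the saddle point the reacting atoms form a ring of four atoms, in the sequence C1, N7, C2, C6. The product is bicyclic, with two new three-membered rings: a cyclopropane ring of C1, C2 and C6, and an aziridine ring of C1, C2 and N7, with C1 and C2 common to both. C1 and C2 are the bridgeheads, bearing hydrogen and methyl; C6 is a ring carbon with methyl and amino groups, and N7 a ring nitrogen with its amino group.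

On geometries from B3LYP-D3(BJ)/def2-SVP throughout: electronic energies in the gas phase, with barriers from the minimum at the reactant end of the path. 90.5 kcal/mol at B3LYP-D3(BJ)/def2-SVP, 87.3 kcal/mol at ωB97M-V/def2-TZVP: this step's barrier moves by -3.2 kcal/mol between the two. The class's own record, 91 steps computed alike: a median move of -2.8 kcal/mol, eight of ten from -6.6 kcal/mol to +1.3 kcal/mol: this step lies inside that span. Here the allowance outweighs the class's median move, -2.8 kcal/mol; for a next step computed alike expect the barrier at ωB97M-V/def2-TZVP within 4.1 kcal/mol of its barrier at B3LYP-D3(BJ)/def2-SVP plus the class's median: in the class itself that held for eight of ten or more of the steps. This step's own barriers, 90.5 kcal/mol at B3LYP-D3(BJ)/def2-SVP and 87.3 kcal/mol at ωB97M-V/def2-TZVP, differ by 3.2 kcal/mol; adding the median gives 87.7 kcal/mol and leaves 0.4 kcal/mol: within the allowance. This step is one of the 91 steps counted.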